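Note to self, start from the drawing: `F/[CH:2]=[CH:5]/[CH2:6][B:3](Cl)Cl>>F[C@H:2]([CH:5]=[CH2:6])[B:3](Cl)Cl`. Boron B3 carries two chlorines and sits on C6, a methylene carbon with no other substituent. Next to C6 stands C5, which bears one hydrogen and is double-bonded to C2. C2, the far end of the three-carbon chain, bears one hydrogen and the fluorine, and the fluorine and C6 are drawn trans across that double bond. Boron has three bonds as drawn and no formal charge. One molecule goes in and one isomer comes out, with boron moving along the chain from C6 to C2: B3-C6 breaks and B3-C2 forms, C5-C2 drops to a single bond, and C6-C5 rises to a double bond. New in the product: C2 is a stereocentre of one drawn configuration, with fluorine and boron on the same carbon, and C6 is a terminal methylene end.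

Of this reaction's class 32 reactions are computed by us and summarised on a card (the numbers of one class's reactions, counted together); each is, as drawn, a 1,3-borotropic shift of an allylboron compound; all of them start from an allyldichloroborane with an (E) group on the far end carbon of the allyl part. Electronic energies throughout, at ωB97M-V/def2-TZVP//B3LYP-D3(BJ)/def2-SVP in the gas phase; barriers are measured from the minimum at the reactant end of the path. The card's median barrier is 22.5 kcal/mol, and eight of ten of its barriers lie between 21.0 kcal/mol and 25.6 kcal/mol. On its own members, one left out at a time, the card's estimate errs by 1.3 kcal/mol on the mean and stays within two kcal/mol for 84% of them. For this reaction, left out of the count, the card says 22.5 kcal/mol. This reaction's own calculation finds a barrier of 26.8 kcal/mol. Of the card's barriers eight in ten fill a range, and this one lies over its upper end. The estimate missed by 4.3 kcal/mol, too low; that is larger than the card's mean error of 1.3 kcal/mol. At the saddle point, B3-C2 measures 1.73 Å to 1.77 Å in eight of ten of the card's reactions, 1.76 Å by the card's estimate and 1.75 Å in the calculation; B3-C6 measures 1.85 Å to 1.92 Å in eight of ten of the card's reactions, 1.89 Å by the card's estimate and 1.87 Å in the calculation.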